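`CC(=O)[N:1]1[CH:2]=[C:7](CC(C)C)[CH2:6]1`

Let's begin with the ring, and with what hangs on it. You have four ring atoms: N1, C2, C7 and C6. N1 carries an acetyl group, so the ring nitrogen is an amide nitrogen. C2 bears one hydrogen and is joined to C7 by the ring's double bond. C7 carries an isobutyl group, and C6 is a methylene that closes the ring back to N1. Now read the step as drawn: `CC(=O)[N:1]1[CH:2]=[C:7](CC(C)C)[CH2:6]1>>CC(=O)/[N:1]=[CH:2]/[C:7](CC(C)C)=[CH2:6]`. As drawn, from left to right, this step is a ring opening of N-acyl-2-azetines to N-acyl-1-azadienes.

What has to change? N1-C6 breaks, and the ring opens to a chain. N1-C2 rises to a double bond. C7-C6 rises to a double bond, and C2-C7 drops to a single bond. The acetyl group stays on N1, the isobutyl group stays on C7, and C6 ends up as a methylene end.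

Where do the structures come from? The saddle point and the minima on both sides were optimised at B3LYP-D3(BJ)/def2-SVP, and every other level you meet here is a single point on those geometries. That leaves two open questions. How high is the saddle point at the level of the optimisation? And what does each of the other levels give for this same step? Now the convention for what comes next: here the level is B3LYP-D3(BJ)/def2-SVP in the gas phase, energies are told in electronic energy and a barrier is measured from the reactant at its lowest located minimum, save where something else is named.

So, how high is it? The step faces a barrier of 35.0 kcal/mol at B3LYP-D3(BJ)/def2-SVP in the gas phase, in electronic energy, above the reactant at its lowest located minimum. Now for the single points, beginning with the level that changes the basis set alone. The calculation there returns a barrier of 32.8 kcal/mol at B3LYP-D3(BJ)/def2-TZVP//B3LYP-D3(BJ)/def2-SVP in the gas phase, in electronic energy, above the reactant at its lowest located minimum. And the next level? Its single point comes out at a barrier of 38.5 kcal/mol at M06-2X/6-311+G(d,p)//B3LYP-D3(BJ)/def2-SVP in the gas phase, in electronic energy, above the reactant at its lowest located minimum. The remaining single point delivers a barrier of 41.3 kcal/mol at ωB97X-D/def2-SVP//B3LYP-D3(BJ)/def2-SVP in the gas phase, in electronic energy, above the reactant at its lowest located minimum.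

Now turn to the far end of the path. Where does the open chain stand against the ring? The optimisation level has a -12.5 kcal/mol reaction energy at B3LYP-D3(BJ)/def2-SVP in the gas phase, in electronic energy, between the reactant and the product, each at its lowest located minimum. In the same order of levels, the single points give a -15.3 kcal/mol reaction energy at B3LYP-D3(BJ)/def2-TZVP//B3LYP-D3(BJ)/def2-SVP in the gas phase, in electronic energy, between the reactant and the product, each at its lowest located minimum. The next one has a -12.2 kcal/mol reaction energy at M06-2X/6-311+G(d,p)//B3LYP-D3(BJ)/def2-SVP in the gas phase, in electronic energy, between the reactant and the product, each at its lowest located minimum. The remaining one has a -7.1 kcal/mol reaction energy at ωB97X-D/def2-SVP//B3LYP-D3(BJ)/def2-SVP in the gas phase, in electronic energy, between the reactant and the product, each at its lowest located minimum.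

Back to the saddle point, then. How far does each single point stand from the level of the optimisation? Take the basis set change to start with: in electronic energy in the gas phase, the change from B3LYP-D3(BJ)/def2-SVP to B3LYP-D3(BJ)/def2-TZVP//B3LYP-D3(BJ)/def2-SVP lowers the barrier, counted from the reactant at its lowest located minimum, by 2.2 kcal/mol. Turning to the next single point, in electronic energy in the gas phase, the change from B3LYP-D3(BJ)/def2-SVP to M06-2X/6-311+G(d,p)//B3LYP-D3(BJ)/def2-SVP raises the barrier, counted from the reactant at its lowest located minimum, by 3.5 kcal/mol. And for the remaining single point, in electronic energy in the gas phase, the change from B3LYP-D3(BJ)/def2-SVP to ωB97X-D/def2-SVP//B3LYP-D3(BJ)/def2-SVP raises the barrier, counted from the reactant at its lowest located minimum, by 6.3 kcal/mol.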